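`C[Si:5](C)(C)[CH2:8][C:9](c1ccncc1)=[O:3]`

A: Three methyl groups sit on Si5, and Si5 is bonded to the methylene carbon C8. C8 is bonded to the carbonyl carbon C9, which carries O3 and a pyridine ring: `C[Si:5](C)(C)[CH2:8][C:9](c1ccncc1)=[O:3]>>C[Si:5](C)(C)[O:3][C:9](c1ccncc1)=[CH2:8]`.

B: What does the drawing make of that?

A: As drawn, from left to right, this step is a 1,3-shift of a silyl group from carbon to oxygen.

B: Which bonds change?

A: Si5-O3 forms and Si5-C8 breaks. C8-C9 rises to a double bond, and C9-O3 drops to a single bond.

B: What would one expect from the structures alone?

A: The forecaster pictured Si5 bound to C8 and O3 at once. It reasoned that silicon would tolerate this better than carbon, but that the Si5-C8 bond would have to stretch. The forecaster expected the pyridine ring to weaken the attack of O3 on silicon and to help C8 carry negative charge. It reasoned that these effects would partly cancel. The forecaster concluded that the ring should not shift the barrier strongly.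

B: And the energy of the whole step?

A: The forecaster reasoned that a stronger silicon-oxygen bond should more than repay the lost silicon-carbon bond. It expected the new carbon-carbon double bond to gain from conjugation with the ring. The product should lie clearly below the ketone.

B: Then let us go to the calculation. How high is the barrier?

A: Unless something else is named, an energy here is an electronic energy at ωB97M-V/def2-TZVP on geometries from B3LYP-D3(BJ)/def2-SVP in the gas phase, and a barrier is counted from the reactant at its lowest located minimum. The calculation gives a 30.6 kcal/mol barrier in electronic energy above the reactant at its lowest located minimum at ωB97M-V/def2-TZVP//B3LYP-D3(BJ)/def2-SVP in the gas phase. The blind forecast of 32.0 kcal/mol for the barrier in electronic energy above the reactant at its lowest located minimum at ωB97M-V/def2-TZVP//B3LYP-D3(BJ)/def2-SVP in the gas phase came out 1.4 kcal/mol too high, which counts as a hit.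

B: Is there a second starting point for the count?

A: Yes, and there the computed path has a 30.6 kcal/mol barrier in electronic energy above the minimum at the reactant end of the path at ωB97M-V/def2-TZVP//B3LYP-D3(BJ)/def2-SVP in the gas phase.

B: What happens on the same geometries with other methods?

A: With the saddle point and the minima on both sides kept as optimised at B3LYP-D3(BJ)/def2-SVP, the barrier in electronic energy above the reactant at its lowest located minimum in the gas phase comes to 34.2 kcal/mol at B3LYP-D3(BJ)/def2-SVP, 33.7 kcal/mol at B3LYP-D3(BJ)/6-31G(d), 32.7 kcal/mol at B3LYP-D3(BJ)/def2-TZVP, 31.2 kcal/mol at M06-2X/def2-TZVP and 30.6 kcal/mol at ωB97M-V/def2-TZVP.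

B: How does each shift look against the level of the geometries?

A: Take the first one: going from B3LYP-D3(BJ)/def2-SVP to B3LYP-D3(BJ)/6-31G(d)//B3LYP-D3(BJ)/def2-SVP, in electronic energy in the gas phase, moves the barrier, counted from the reactant at its lowest located minimum, by 0.5 kcal/mol, which counts as about the same.

B: The next one?

A: Here, going from B3LYP-D3(BJ)/def2-SVP to B3LYP-D3(BJ)/def2-TZVP//B3LYP-D3(BJ)/def2-SVP, in electronic energy in the gas phase, lowers the barrier, counted from the reactant at its lowest located minimum, by 1.5 kcal/mol.

B: And the last shift on hand?

A: For that one, going from B3LYP-D3(BJ)/def2-SVP to M06-2X/def2-TZVP//B3LYP-D3(BJ)/def2-SVP, in electronic energy in the gas phase, lowers the barrier, counted from the reactant at its lowest located minimum, by 3.0 kcal/mol.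

B: Where does the step lead?

A: The step has a reaction energy in electronic energy between the minima at the two ends of the path at ωB97M-V/def2-TZVP//B3LYP-D3(BJ)/def2-SVP in the gas phase that comes to -10.2 kcal/mol. It also has a reaction energy in electronic energy between the minima at the two ends of the path at B3LYP-D3(BJ)/def2-SVP in the gas phase that comes to -7.8 kcal/mol. The two sides show a reaction energy in electronic energy between the separate, relaxed molecules of the two sides at ωB97M-V/def2-TZVP//B3LYP-D3(BJ)/def2-SVP in the gas phase that comes to -10.2 kcal/mol. The blind forecast of -18.0 kcal/mol for the reaction energy in electronic energy between the separate, relaxed molecules of the two sides at ωB97M-V/def2-TZVP//B3LYP-D3(BJ)/def2-SVP in the gas phase came out 7.8 kcal/mol too low.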